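`O=c1o[cH:1][cH:3][c:8](C(F)(F)F)[cH:6]1.CO[C:5]#[CH:2]>>CO[C:5]1=[CH:2][C@@H:6]2C(=O)O[C@H:1]1[CH:3]=[C:8]2C(F)(F)F`

`O=c1o[cH:1][cH:3][c:8](C(F)(F)F)[cH:6]1.FC(F)(F)[C:5]#[CH:2]>>O=C1O[C@H:1]2[CH:3]=[C:8](C(F)(F)F)[C@@H:6]1[CH:2]=[C:5]2C(F)(F)F`

One class holds both reactions shown: taken from left to right as drawn, either one is a Diels-Alder reaction of a 2-pyrone with an alkyne.

Same in both: the left-hand side holds the pyrone, a six-membered ring of the ring oxygen, the carbonyl carbon, C6, C8, C3 and C1, with a trifluoromethyl group on C8. Beside it stands a terminal alkyne, with hydrogen on C2 and the varied group on C5. The right-hand side of each reaction is a single bicyclic molecule. C1 and C6 are its bridgeheads, joined by three two-atom bridges: C3 and C8, C5 and C2, and the ring oxygen with the carbonyl carbon.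

Two bonds form, C6-C2 and C1-C5. No connection between atoms is gone, but some bond types are: C3-C1 and C6-C8 drop to single bonds, C8-C3 rises to a double bond, and C2-C5, triple on the left, is double on the right.

The one changed group sits on C5. The methoxy member has a methoxy group there, joined through its oxygen; the trifluoromethyl member has a trifluoromethyl group, joined through its carbon. On both sides the group stands directly on an atom whose bonds change: C5 is an end of C2-C5 and of the new C1-C5. C2, an end of the new C6-C2, is next to C5. The right-hand side of the trifluoromethyl member carries two trifluoromethyl groups, one on C8 and one on C5.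

Reaction energies are ranked with their signs, the more negative being the lower, and not ranked at 1.0 kcal/mol or less apart; the reaction energies compared are electronic ones, for the gas phase; structures are not part of the comparison: reactants and products are those optimised at B3LYP-D3(BJ)/def2-SVP for both levels; for both members the reaction energy is taken between the separate, relaxed molecules of the two sides, right-hand side less left-hand side.

At B3LYP-D3(BJ)/def2-SVP the reaction energy of the methoxy member is -49.2 kcal/mol and that of the trifluoromethyl member -45.6 kcal/mol; the methoxy member's reaction energy is the lower of the two, by 3.6 kcal/mol.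

The methoxy member has a reaction energy of -51.7 kcal/mol at ωB97M-V/def2-TZVP, the trifluoromethyl member one of -47.1 kcal/mol: the methoxy member is lower in reaction energy by 4.6 kcal/mol.

Subtracting the methoxy member's reaction energy from the trifluoromethyl member's gives the energy of a formal exchange: the trifluoromethyl member's reaction forwards, the methoxy member's backwards.

From B3LYP-D3(BJ)/def2-SVP to ωB97M-V/def2-TZVP, -2.5 kcal/mol is the shift of the methoxy member's reaction energy and -1.5 kcal/mol that of the trifluoromethyl member's; that takes the difference from +3.6 kcal/mol to +4.6 kcal/mol: a change of 1.0 kcal/mol.

In this class, where 533 pairs of 315 reactions are counted, the median sizes are 1.9 kcal/mol for the shift of a reaction energy and 0.4 kcal/mol for the change of a difference; in eight pairs out of ten the change stays at 0.9 kcal/mol or less; a lower member can be named at B3LYP-D3(BJ)/def2-SVP in 414 pairs: at ωB97M-V/def2-TZVP the same member is lower in 391, the other in none, and the call is too close in 23; that count includes this pair.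

Looking ahead to the next pair of this class, the difference at B3LYP-D3(BJ)/def2-SVP serves as the estimate at ωB97M-V/def2-TZVP, to within 0.9 kcal/mol eight times out of ten; in 391 of the 414 ranked pairs the lower member stays the same; the 0.4 kcal/mol of a difference compares with 1.9 kcal/mol for a reaction energy on its own: at least double; the counts compare one setting with the other and give no verdict on either level.

Held against that rule, this pair's difference changes by 1.0 kcal/mol, outside the rule's 0.9 kcal/mol; the methoxy member stays the lower member, at B3LYP-D3(BJ)/def2-SVP and at ωB97M-V/def2-TZVP.

How often such an estimate holds was counted on some computed cases of the class; for further cases it may hold less often.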